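Notes to self on the acetyl shift with ring closure, `C[C:4](=O)[C@@H:7](O)/[C:1](C)=[CH:6]/O>>C[C:4](=O)[C:1]1(C)[C@@H:6](O)[C@@H:7]1O`.

The forecaster pictured the acetyl group sliding from C7 across to the neighbouring alkene carbon C1 while the enol carbon C6 closes onto C7. It reasoned that the oxygen on C6 would push electron density through the double bond, so that C6 could attack C7, but here it mistook C6 for the nucleophilic carbon, which in this enol is C1. The forecaster thought that the carbonyl carbon C4 would bridge C7 and C1 on its way over. The hydroxyl group on C7 was expected to steady positive character at that carbon during the displacement.

On the energy, the forecaster argued that a neutral, uncatalysed shift that builds a three-membered ring and cleaves a carbon-carbon single bond should cost well above an ordinary pericyclic step. On the geometry, the forecaster assumed that C4 would sit roughly midway between C7 and C1, so that C7-C4 should be clearly stretched. It reasoned that C6 would have to come close to C7 to expel the acyl group, so the ring bond should be somewhat tighter than the stretched one yet still unmade. The forecaster concluded that the transition state should be central, with breaking and making at a like stage.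

What the drawn structures say by themselves, for my own bookkeeping. In `C[C:4](=O)[C@@H:7](O)/[C:1](C)=[CH:6]/O` C7 carries a hydroxyl group and the acetyl carbon C4, and it is joined to C1. C1 carries a methyl group and is double-bonded to C6, which bears the enol hydroxyl group. In `C[C:4](=O)[C:1]1(C)[C@@H:6](O)[C@@H:7]1O` C1, C6 and C7 make up a three-membered ring, and the acetyl group now sits on C1. So C7-C6 forms, C4-C1 forms and C7-C4 breaks, while C1-C6 drops to a single bond. The reacting atoms C1, C4, C6 and C7 form a ring of four atoms at the transition state.

Now the calculation, geometry before energy. The ring-closing contact at the optimised saddle point is a C7-C6 distance of 1.90 Å at the transition state. For this contact, the forecast of 2.10 Å for C7-C6 is 0.20 Å longer than the calculated value. The bond that has to let the acetyl group go starts from a C7-C4 distance of 1.54 Å at the reactant end of the path, and the saddle point has a C7-C4 distance of 1.58 Å at the transition state. The forecast of 2.15 Å for C7-C4 is 0.57 Å longer than the calculated value. The new bond of the acetyl carbon is worth a line too: C4-C1 at the transition state, 1.64 Å, is longer than C7-C4, 1.58 Å.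

Next question: how far has each bond come? A convention to fix beforehand: by bond order is meant the Wiberg bond order in the IAO basis, by charge the IAO charge, at B3LYP-D3(BJ)/def2-SVP. Going through the bonds one at a time, C4-C1 stands at 73% of its change in bond order at the transition state, C7-C6 stands at 53% of its change in bond order and C7-C4 stands at 12% of its change in bond order. So breaking lags behind making, against the forecaster's guess that the two would be at a like stage. The alkene bond is found with a C1-C6 bond order of 1.27. As a single figure for the saddle point, on average the three forming and breaking bonds stand at 46% of their change in bond order. On where that places it along the path, the blind forecast that the transition state would be central holds: the transition state is central. Also for the notes: the path has a single stage.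

Finally the height of the climb. Convention for the energies: the level is ωB97M-V/def2-TZVP//B3LYP-D3(BJ)/def2-SVP in the gas phase and the energies are given in electronic energy, unless something else is named; a barrier is counted from the minimum at the reactant end of the path. The product side gives a reaction energy of 8.3 kcal/mol in electronic energy between the minima at the two ends of the path at ωB97M-V/def2-TZVP//B3LYP-D3(BJ)/def2-SVP in the gas phase. Across the three functionals, on the geometries optimised at B3LYP-D3(BJ)/def2-SVP, the saddle point's and those of the minima on both sides, the barrier in electronic energy above the minimum at the reactant end of the path in the gas phase comes to 80.2 kcal/mol at B3LYP-D3(BJ)/def2-SVP, 77.9 kcal/mol at M06-2X/def2-TZVP and 78.1 kcal/mol at ωB97M-V/def2-TZVP. Set against that number, the blind forecast of 42.0 kcal/mol for the barrier in electronic energy above the minimum at the reactant end of the path at ωB97M-V/def2-TZVP//B3LYP-D3(BJ)/def2-SVP in the gas phase lies 36.1 kcal/mol under the calculated value.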